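Start from the drawings. In `CS[c:3]1o[cH:9][cH:5][cH:1]1` the five-membered ring has oxygen between C3 and C9; C3 bears the methylthio group, while C9, C5 and C1 each bear a hydrogen. In `CO/[CH:6]=[CH:2]/C#N` the double bond joins C6, which bears the methoxy group, to C2, which bears the cyano group. The product is `CO[C@H:6]1[C@H:9]2O[C@:3](SC)([CH:1]=[CH:5]2)[C@@H:2]1C#N`. Two bonds are new, C3-C2 forms and C9-C6 forms. C1-C5 rises to a double bond, and C2-C6 drops to a single bond. The reacting atoms make a ring of six atoms at the saddle point, and the path is the endo one.

What height would one expect? The forecaster reasoned that the sulfur group on C3 should help the ring react as a diene. It thought that the methoxy group on C6 would partly cancel the pull of the cyano group, so that the alkene should be the weaker partner for it. The forecaster also expected a cost from the stabilisation that the ring gives up on the way to the saddle point. For the reaction energy, the forecaster reasoned that two new single bonds should be set against that same loss, against the lost conjugation of the alkene and against the penalty of a bridged bicycle.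

Convention for these notes: unless something else is named, an energy here is an electronic energy at ωB97M-V/def2-TZVP on geometries from B3LYP-D3(BJ)/def2-SVP in the gas phase, and a barrier is counted from the separated molecules. The saddle point then stands for a 25.7 kcal/mol barrier in electronic energy above the separated molecules at ωB97M-V/def2-TZVP//B3LYP-D3(BJ)/def2-SVP in the gas phase. On the height, the blind forecast of 22.0 kcal/mol for the barrier in electronic energy above the separated molecules at ωB97M-V/def2-TZVP//B3LYP-D3(BJ)/def2-SVP in the gas phase was 3.7 kcal/mol too low. The blind forecast of -11.0 kcal/mol for the reaction energy in electronic energy between the separate, relaxed molecules of the two sides at ωB97M-V/def2-TZVP//B3LYP-D3(BJ)/def2-SVP in the gas phase was 1.5 kcal/mol too low, which counts as a hit.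

Now the kind of energy. With zero-point energy, going from electronic energy to electronic energy with zero-point energy at B3LYP-D3(BJ)/def2-SVP in the gas phase moves the barrier, counted from the separated molecules, by 0.9 kcal/mol, which counts as about the same. The enthalpy of activation is the enthalpy of the saddle point minus that of the starting molecules, thermal terms included. Here, going from electronic energy to enthalpy at B3LYP-D3(BJ)/def2-SVP in the gas phase moves the barrier, counted from the separated molecules, by 0.3 kcal/mol, which counts as about the same. For the free energy, going from electronic energy to free energy (harmonic, 1 atm) at B3LYP-D3(BJ)/def2-SVP in the gas phase raises the barrier, counted from the separated molecules, by 14.5 kcal/mol. With the other treatment of the low modes the calculation has a 40.6 kcal/mol barrier in free energy (low modes after Grimme, 1 atm) above the separated molecules at ωB97M-V/def2-TZVP//B3LYP-D3(BJ)/def2-SVP in the gas phase. Changing the standard state as well leaves a 38.7 kcal/mol barrier in free energy (low modes after Grimme, 1 M) above the separated molecules at ωB97M-V/def2-TZVP//B3LYP-D3(BJ)/def2-SVP in the gas phase.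

Next the level of theory: with the saddle point and the minima on both sides kept as optimised at B3LYP-D3(BJ)/def2-SVP, the barrier in electronic energy above the separated molecules in the gas phase comes to 21.6 kcal/mol at B3LYP-D3(BJ)/def2-SVP, 18.3 kcal/mol at PBE0-D3(BJ)/def2-SVP, 24.3 kcal/mol at ωB97X-D/def2-SVP, 28.3 kcal/mol at ωB97X-D/def2-TZVP and 25.7 kcal/mol at ωB97M-V/def2-TZVP. Against the geometry's own level, going from B3LYP-D3(BJ)/def2-SVP to PBE0-D3(BJ)/def2-SVP//B3LYP-D3(BJ)/def2-SVP, in electronic energy in the gas phase, lowers the barrier, counted from the separated molecules, by 3.4 kcal/mol. Then going from B3LYP-D3(BJ)/def2-SVP to ωB97X-D/def2-SVP//B3LYP-D3(BJ)/def2-SVP, in electronic energy in the gas phase, raises the barrier, counted from the separated molecules, by 2.7 kcal/mol. With the other basis set, going from B3LYP-D3(BJ)/def2-SVP to ωB97X-D/def2-TZVP//B3LYP-D3(BJ)/def2-SVP, in electronic energy in the gas phase, raises the barrier, counted from the separated molecules, by 6.7 kcal/mol.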